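`Brc1ccc(S[C:3]([O:6][CH2:9][CH:5]=[CH2:1])=[S:8])cc1>>Brc1ccc(S[C:3](=[O:6])[S:8][CH2:1][CH:5]=[CH2:9])cc1`

`CC(=O)c1ccc(S[C:3]([O:6][CH2:9][CH:5]=[CH2:1])=[S:8])cc1>>CC(=O)c1ccc(S[C:3](=[O:6])[S:8][CH2:1][CH:5]=[CH2:9])cc1`

The two reactions drawn here belong to one class: read from left to right, each is a [3,3] rearrangement of an O-allylic thiono compound to the S-allylic thiolo compound, drawn as one step.

The single change between the two structures stands at the ring carbon para to the sulfur on the aryl ring: the 4-bromophenyl member carries a bromine atom there, the 4-acetylphenyl member an acetyl group. Everything else is drawn alike in both. Each reactant is built around C3, which holds a double bond to S8, a single bond to O6 and a single bond to the sulfur of the aryl ring. O6 carries an allyl chain through its methylene carbon C9; C9 is joined to C5, and C5 is joined to the terminal methylene carbon C1 by a double bond. In both reactions S8-C1 forms and O6-C9 breaks. In the same step C3-O6 rises to a double bond, S8-C3 drops to a single bond, C9-C5 rises to a double bond and C5-C1 drops to a single bond. The changed group stands on none of these atoms and on no atom next to them: it sits further off, across the aryl ring from the sulfur that links the ring to C3. Each product has C3 as a carbonyl carbon, double-bonded to O6 and bearing two sulfur atoms: the aryl sulfur and S8, which now carries the allyl chain through C1, with C9 as the terminal methylene carbon.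

The two barriers have one kind of zero: the reactant at its lowest located minimum; both levels are asked on one set of geometries, optimised at B3LYP-D3(BJ)/def2-SVP; the barriers are told in electronic energy, in the gas phase; no lower barrier is named where the two lie within 1.0 kcal/mol.

At B3LYP-D3(BJ)/def2-SVP the calculation gives 26.4 kcal/mol for the 4-bromophenyl member and 24.8 kcal/mol for the 4-acetylphenyl member; the 4-acetylphenyl member's is the lower by 1.6 kcal/mol.

At B3LYP-D3(BJ)/def2-TZVP, the 4-bromophenyl member has a barrier of 24.3 kcal/mol and the 4-acetylphenyl member one of 23.2 kcal/mol: the two lie 1.1 kcal/mol apart, and the 4-acetylphenyl member has the lower barrier.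

Between B3LYP-D3(BJ)/def2-SVP and B3LYP-D3(BJ)/def2-TZVP the two barriers move by -2.1 kcal/mol (the 4-bromophenyl member) and -1.6 kcal/mol (the 4-acetylphenyl member); with its sign, as the 4-acetylphenyl member's barrier less the 4-bromophenyl member's, the gap reads -1.6 kcal/mol and then -1.1 kcal/mol: a move of 0.5 kcal/mol.

Taking the counted pairs of the class together, 143 pairs of 121 reactions, the same change of level moves a barrier by 1.4 kcal/mol in the median and a pair's gap by 0.3 kcal/mol, sizes without sign; eight of ten gaps move by 0.8 kcal/mol or less; among the 79 pairs with a called gap at B3LYP-D3(BJ)/def2-SVP the order is the same at B3LYP-D3(BJ)/def2-TZVP for 63, the other way round for none and too close to call for 16; the count holds this pair too.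

When a further pair of the class is taken up, the gap at B3LYP-D3(BJ)/def2-SVP stands for the gap at B3LYP-D3(BJ)/def2-TZVP, give or take 0.8 kcal/mol in eight cases of ten; a barrier by itself moves by 1.4 kcal/mol in the median, at least twice as far as a gap (0.3 kcal/mol); how true either level is lies outside these numbers.

For this pair the gap's move is 0.5 kcal/mol: within the 0.8 kcal/mol of eight in ten; the pair's order holds: the 4-acetylphenyl member has the lower barrier at B3LYP-D3(BJ)/def2-SVP and at B3LYP-D3(BJ)/def2-TZVP.

How often such an estimate holds was counted on some computed cases of the class; for further cases it may hold less often.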